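I start at the reactant end of the path, where every bond is still as drawn in the anion `O=C([N-]Cl)c1cc(F)cc(F)c1`. The step in full, with labels on the reacting atoms, is `Fc1cc(F)c[c:2]([C:9](=[O:7])[N-:6][Cl:8])c1>>Fc1cc(F)c[c:2]([N:6]=[C:9]=[O:7])c1.[Cl-:8]`.

As drawn, from left to right, this step is a Hofmann rearrangement of an N-haloamide anion to an isocyanate and a halide ion.

Now I read the left side atom by atom. C2 is a ring carbon, and the ring holds two fluorines. C2 is bonded to C9. C9 carries O7 by a double bond and is also bonded to N6. N6 holds the formal negative charge and is bonded to Cl8. I read the right side the same way. N6 now stands on C2. C9 sits between N6 and O7, with double bonds drawn to both. Cl8 is a free chloride ion. The ring and its two fluorines look the same on both sides.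

So I write down the changes. C2-N6 forms. C2-C9 breaks. N6-Cl8 breaks. C9-N6 rises to a double bond. C2 gives up C9 and takes N6 as its new partner. That is the drawing done. I will follow the path from this end and ask each question when I reach it.

I need two conventions before I touch any number. Unless something else is named, an energy here is an electronic energy at B3LYP-D3(BJ)/ma-def2-SVP (with p functions on hydrogen) in a conductor-like polarizable continuum model of water, and a barrier is counted from the minimum at the reactant end of the path; the geometries were optimised in that medium too. Bond orders are Wiberg bond orders in the IAO basis.

The bonds that form and break all meet at C2 or N6. I take N6 with its neighbours C2 and Cl8, and C2 with its old partner C9. 25% into the stretch of the path in which the bonds change, the electronic energy at B3LYP-D3(BJ)/ma-def2-SVP (with p functions on hydrogen) in a conductor-like polarizable continuum model of water stands at 13.3 kcal/mol above the minimum at the reactant end of the path; C2-N6 is 2.12 Å long (bond order 0.15), C2-C9 is 1.56 Å long (0.81), N6-Cl8 is 2.21 Å long (0.62).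

Where does the transition state lie? The transition state lies at 39% of the stretch of the path in which the bonds change.

How high does it stand? The calculation gives a barrier in electronic energy above the minimum at the reactant end of the path at B3LYP-D3(BJ)/ma-def2-SVP (with p functions on hydrogen) in a conductor-like polarizable continuum model of water that comes to 17.1 kcal/mol. Beside that stands a barrier in electronic energy above the minimum at the reactant end of the path at ωB97M-V/def2-TZVP//B3LYP-D3(BJ)/ma-def2-SVP (with p functions on hydrogen) in a conductor-like polarizable continuum model of water that comes to 24.5 kcal/mol.

How far have C2-N6, C2-C9 and N6-Cl8 come at that transition state? The three forming and breaking bonds have made 43% of their change in bond order at the transition state, on average: by that measure (under 40% early, over 60% late) it is central; where it lies on the way, in per cent of the stretch, is another measure.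

And how does N6-Cl8 stand against the other two there? N6-Cl8 is further along than C2-N6 at the transition state, and at the transition state, N6-Cl8 is further along than C2-C9.

Do the bonds change together or one after the other? Along the path N6-Cl8 changes before C2-N6, and along the path C2-C9 lags behind N6-Cl8. Along the path the bonds change in one stage.

I turn back to C2, with N6 and C9 on either side, and to Cl8 on N6. 98% into the stretch of the path in which the bonds change, the electronic energy at B3LYP-D3(BJ)/ma-def2-SVP (with p functions on hydrogen) in a conductor-like polarizable continuum model of water stands at 26.4 kcal/mol below the minimum at the reactant end of the path; C2-N6 is 1.43 Å long (bond order 0.96), C2-C9 is 2.13 Å long (0.05), N6-Cl8 is 2.98 Å long (0.01).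

At 98% of that stretch the path is not yet at its end: the energy there lies 18.2 kcal/mol above the minimum at the product end of the path. The step as a whole carries a reaction energy in electronic energy between the minima at the two ends of the path at B3LYP-D3(BJ)/ma-def2-SVP (with p functions on hydrogen) in a conductor-like polarizable continuum model of water that comes to -44.6 kcal/mol. On the same geometries the more reliable ωB97M-V/def2-TZVP gives this step a reaction energy of -36.5 kcal/mol.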